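How far apart do the two quoted barriers of a step like this one stand, and what margin do I keep on a further step?

Start with what the drawing shows, `C[CH2:7][CH2:3][N:6](O)[N:8]=[O:9]>>O[N:6]=[CH2:3].C[CH2:7][N:8]=[O:9]`: N6 carries a hydroxyl group, the nitroso nitrogen N8 with its oxygen O9, and the methylene carbon C3 of a propyl chain. C3 is joined to a second methylene carbon, C7, and C7 carries the terminal methyl group. Sorted by what happens to the bonds, this step stands with steps that start from one molecule, from a public data set, recomputed at one level, in which likewise a carbon-nitrogen bond forms, a carbon-carbon bond breaks, a nitrogen-nitrogen bond breaks and a carbon-nitrogen single bond becomes a double bond. Of a structure only the changing bonds, and which of them have an atom in common, decide on membership; 9 non-hydrogen atoms is the largest member's size.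

Now take the step bond by bond. The reactant is one open-chain molecule, and neither of its two nitrogens bears a hydrogen. Two bonds break, C3-C7 inside the chain and N6-N8 between the two nitrogens, and the one molecule comes apart into two. C7-N8 forms, and C3-N6 rises to a double bond. At the saddle point four of the five labelled atoms form a ring, and the fifth lies outside it. The fragment with C3 is the oxime of formaldehyde, in which N6 bears the hydroxyl group and C3 bears two hydrogens. The fragment with C7 is nitrosoethane, in which C7 bears the methyl group and the nitroso group.

In this class one molecule passes through the saddle point; level, geometries and harmonic frequencies: B3LYP-D3(BJ)/def2-SVP; an ideal gas, 298.15 K, 1 atm; barriers count from the minimum at the reactant end of the path. To the electronic barrier are added the changes in zero-point energy and thermal enthalpy and the entropy term, which is minus the temperature times the change in entropy. A correction of -2.9 kcal/mol leads from this step's barrier of 72.2 kcal/mol in electronic energy to 69.3 kcal/mol in free energy. -2.7 kcal/mol is the median correction over 55 of the class's steps, and -4.3 kcal/mol to -1.0 kcal/mol holds four in five of them; the step told here lies inside that range. Taking 2.7 kcal/mol off the electronic barrier of each of these steps gave the one in free energy to within 1.7 kcal/mol in at least four cases in five: the margin to keep. For this step the median correction gives 69.5 kcal/mol, the computed barrier 69.3 kcal/mol: a gap of 0.2 kcal/mol, inside the margin.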